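In the step `C[N:8](C)[C:7]CC(F)(F)F.CC[SiH3:2]>>CC[SiH2:2][C@@H:7](CC(F)(F)F)[N:8](C)C`, which of the two new bonds at C7 comes first?

As drawn, from left to right, this step is an insertion of a singlet carbene into the Si-H bond of a hydrosilane.

Partner A is `C[N:8](C)[C:7]CC(F)(F)F`, which bears C7 and N8, and partner B is `CC[SiH3:2]`, which bears Si2 and H2. As drawn, C7 carries N8, with its two methyl groups, and a methylene group that links it to the trifluoromethyl group. C7 carries no hydrogen in partner A. Si2 carries an ethyl group and three hydrogens, H2 among them. Two bonds form, C7-Si2 and C7-H2, and one breaks, Si2-H2. In the product, C7 bears Si2, the former H2, N8 and the methylene group, while the ethyl group stays on Si2 and the two methyl groups stay on N8.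

Three questions lead to the answer. Which partner gives up electrons on the way to the saddle point? Does Si2 reach C7 while H2 is still held by Si2, or does H2 arrive at C7 with Si2 still distant? And does the path pass through a minimum on the way?

Charges are IAO charges and bond orders are Wiberg bond orders in the IAO basis, at B3LYP-D3(BJ)/def2-SVP. For the electrons, the frontier orbitals come in: the gap from the HOMO of partner B to the LUMO of partner A at B3LYP-D3(BJ)/def2-SVP, 7.7 eV, is larger than the gap from the HOMO of partner A to the LUMO of partner B at B3LYP-D3(BJ)/def2-SVP, 6.3 eV. Partner A has given up 0.11 e of charge at the transition state, and partner B has taken up 0.11 e of charge at the transition state.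

Now the geometry. The breaking bond starts from Si2-H2 at 1.49 Å at the reactant end of the path. The optimised structure has 2.05 Å for C7-Si2 and 1.85 Å for C7-H2 and 1.62 Å for Si2-H2 at the transition state. The two new bonds arrive at C7-Si2 at 1.94 Å at the product end of the path and C7-H2 at 1.12 Å.

How far has each bond come at the saddle point? C7-Si2 stands at 64% of its change in bond order at the transition state, C7-H2 stands at 28% of its change in bond order, and Si2-H2 stands at 39% of its change in bond order. On average the three forming and breaking bonds stand at 43% of their change in bond order. The transition state is central.

As for the sequence, along the path C7-Si2 changes before C7-H2, and along the path Si2-H2 and C7-H2 change together. The path runs in two stages through a single transition state, with no minimum between them.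

How high is the saddle point, and where does the step end? Unless the sentence names something else, read every energy as free energy (low modes after Grimme, 1 atm) at ωB97M-V/def2-TZVP on geometries from B3LYP-D3(BJ)/def2-SVP in the gas phase and every barrier as measured from the complex of the two partners. The calculation gives a 7.2 kcal/mol barrier in free energy (low modes after Grimme, 1 atm) above the complex of the two partners at ωB97M-V/def2-TZVP//B3LYP-D3(BJ)/def2-SVP in the gas phase. Past the saddle point, the computed path closes with a reaction energy that comes to -43.8 kcal/mol in free energy (low modes after Grimme, 1 atm) between the minima at the two ends of the path at ωB97M-V/def2-TZVP//B3LYP-D3(BJ)/def2-SVP in the gas phase.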